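Start with the drawing, and look at what sits on each reacting atom: `C=CC[N+:8](=[CH2:4])[O-:2].FC(F)(F)C(F)(F)[CH:3]=[CH2:5]>>C=CC[N:8]1[CH2:4][CH2:5][C@@H:3](C(F)(F)C(F)(F)F)[O:2]1`. On the left you have two molecules. The nitrone `C=CC[N+:8](=[CH2:4])[O-:2]` carries an allyl group on N8, and N8 also holds a methylene carbon, C4, by a double bond and O2 by a single bond. N8 bears the formal positive charge and O2 the formal negative one. The alkene `[CH2:5]=[CH:3]C(F)(F)C(F)(F)F` has a methylene end, C5, doubly bonded to C3, and C3 carries one hydrogen and the pentafluoroethyl group. The step drawn here, read from left to right, is a 1,3-dipolar cycloaddition of a nitrone to an alkene.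

What do you find on the right? One molecule, `C=CC[N:8]1[CH2:4][CH2:5][C@@H:3](C(F)(F)C(F)(F)F)[O:2]1`, built around a ring of five atoms that runs N8, C4, C5, C3, O2 and back to N8. Which bonds are new? You can count two. C4-C5 forms between the two methylene carbons, and O2-C3 forms between the oxygen of the nitrone and the carbon that bears the pentafluoroethyl group. What has gone from the left side? C4-N8 drops to a single bond, and C5-C3 drops to a single bond; each pair of atoms remains joined. And the charges? The product is drawn with no formal charge on N8 or O2, and N8 now has three single bonds: to the allyl group, to C4 and to O2. What about C3? It is drawn as a stereocentre with one configuration, and its four neighbours are hydrogen, O2, C5 and the pentafluoroethyl group.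

Both levels are run on one set of geometries, from B3LYP-D3(BJ)/def2-SVP; the energies are electronic, in the gas phase; by reaction energy is meant the difference between the separate, relaxed molecules of the two sides. This step's reaction energy is -35.0 kcal/mol at B3LYP-D3(BJ)/def2-SVP and -25.8 kcal/mol at B3LYP-D3(BJ)/def2-TZVP: the reaction energy shifts by +9.2 kcal/mol. In this class, with 482 steps counted, the shift has its median at +7.3 kcal/mol; +6.2 kcal/mol to +8.4 kcal/mol holds eight of ten; this step is among those counted and lies over that span. As to a further step of the class, the reaction energy at B3LYP-D3(BJ)/def2-TZVP is estimated as the one at B3LYP-D3(BJ)/def2-SVP plus 7.3 kcal/mol, usually to within 1.1 kcal/mol, that span's farthest reach from its median; the margin tells how well the one level can stand in for the other in this class, not how accurate either is. This step by the rule: -35.0 kcal/mol plus 7.3 kcal/mol comes to -27.7 kcal/mol, where B3LYP-D3(BJ)/def2-TZVP gives -25.8 kcal/mol, 1.9 kcal/mol away, outside the margin.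

How often such an estimate holds was counted on some computed cases of the class; for further cases it may hold less often.

With the geometries unchanged, a better level, ωB97M-V/def2-TZVP, gives this step a reaction energy of -36.6 kcal/mol.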